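Take the step `c1ccc(-c2ccc[c:3]([N+:1]#[C-:7])c2)cc1>>c1ccc(-c2ccc[c:3]([C:7]#[N:1])c2)cc1`: you have to make C3-C7 and you have to break C3-N1. The step drawn here, read from left to right, is a rearrangement of an isocyanide to a nitrile. What is the molecule on the left? It is a biphenyl with an isocyano group: two benzene rings, six carbon atoms each, joined by a single bond. On one of those rings, C3 carries the isocyano group, and you count one ring carbon between C3 and the carbon that bears the other ring, a meta arrangement. Now look at the group itself. C3 is bonded to N1, N1 is joined to C7 by a triple bond, and C7 is the terminal atom. The formal charges are plus on N1 and minus on C7. And on the right? The product is a biphenyl with a cyano group on that ring carbon. Here C3 is bonded to C7, C7 is joined to N1 by a triple bond, and N1 is the terminal atom; neither carries a formal charge. What sits at C3? You find two ring neighbours, each a carbon with one hydrogen, and C3 itself has no hydrogen. C3 passes from N1 to C7.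

Both levels are run on one set of geometries, from B3LYP-D3(BJ)/def2-SVP; a reaction energy is the difference between the reactant and the product, each at its lowest located minimum; the comparison is of electronic energies in the gas phase. This step's reaction energy reads -19.2 kcal/mol at B3LYP-D3(BJ)/def2-SVP and -19.7 kcal/mol at ωB97M-V/def2-TZVP: a shift of -0.5 kcal/mol. Within the class, over 192 counted steps, the shift has its median at -0.5 kcal/mol; -0.6 kcal/mol to -0.3 kcal/mol holds eight of ten; among those counted, this step lies inside that span. Given a further step of the class, take 0.5 kcal/mol off its reaction energy at B3LYP-D3(BJ)/def2-SVP to estimate the one at ωB97M-V/def2-TZVP, usually to within 0.2 kcal/mol (how far the span above reaches from its median); what the margin covers is the shift's spread among the counted steps, not the error of either level. On this step -19.2 kcal/mol less 0.5 kcal/mol gives -19.7 kcal/mol, which is the value computed at ωB97M-V/def2-TZVP to the tenth.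

How often such an estimate holds was counted on some computed cases of the class; for further cases it may hold less often.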